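What could the forecaster see? It had the structures, the list of changing bonds, the level and the medium. It had no number from the calculation: no energy, no length, no bond order. A reader who begins here stands in the same place. The drawing comes next: `[C@@]([O-:7])(OCC(F)(F)F)([C@@H](NC(=O)CN(c1c2nc[nH]c2nc(n1)Cl)C1CC1)[C@H](CC)C)[NH+:2]1CCCC1.c1cc[c:8](=[O:10])[nH:6]c1>>CC[C@H](C)[C@@H]([C@@](OCC(F)(F)F)([N:2]1CCCC1)[OH:7])NC(CN(c1c2c(nc(Cl)n1)[nH]cn2)C1CC1)=O.[OH:10][c:8]1[n:6]cccc1`.

What can be read off it with certainty? In the substrate one carbon bears O7, with a negative formal charge, and N2, with a positive formal charge and the proton H2. That carbon also bears the trifluoroethoxy group. In the pyridone N6 carries H6, and C8 bears O10 by a double bond. Two bonds form, O7-H6 and H2-O10, and two break, N2-H2 and N6-H6. In the products O7 and O10 each carry a hydrogen, and N2 and N6 carry none. The change drawn is a proton relay through 2-pyridone which converts a zwitterionic tetrahedral adduct into the neutral one.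

What would somebody expect who has only this? The forecaster reasoned that two charges on adjacent positions would be strongly destabilised in the gas phase. It argued that removing them should release a great deal of energy, and that the barrier should therefore be small. Zero-point loss from the moving protons should trim it further, and the entropy change within one pair of partners should be small. The forecaster judged that the two transfers should be unequal. O7 should be the strongest base present and N6-H6 fairly acidic, so H6 should move first. N6-H6 should therefore stretch strongly at the transition state. H2 was thought to respond mainly once O10 had gained negative charge. N2-H2 should thus stretch only modestly.

Any energy needs a definition before it can be weighed. Barriers start from the starting minimum, as gas-phase free energy (low modes treated after Grimme, 298 K, 1 atm); at the start of the path the molecules lie together as one complex. Coordinates and energies were computed with OrbMol v2, a neural network potential.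

How do the two sides of the step compare? The calculation returns a 0.9 kcal/mol reaction energy from one end of the path to the other, where the products stay together as one complex. At this level the guess of a large release of energy did not hold: the step is slightly uphill between the two complexes. And how tall is the obstacle between them? The step faces a barrier that comes to 2.2 kcal/mol; the blind guess of 3.0 kcal/mol for the barrier lay 0.8 kcal/mol too high. The barrier is counted from one conformer and arrangement of the partners, and a lower one is not ruled out.

Which distance tells how far H2 has moved from N2? The reactant has an N2-H2 distance of 1.04 Å at the reactant end of the path. The saddle point shows N2-H2 at 1.10 Å at the saddle; the forecast of 1.13 Å for N2-H2 proved 0.03 Å too long.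

Where does H2 stand relative to its new partner? The transition state has H2-O10 measuring 1.46 Å at the transition state, and the product has an H2-O10 distance of 1.01 Å at the product end of the path. On the other side of the pair, the transition state has O7-H6 of length 1.14 Å at the transition state, and the product has O7-H6 measuring 1.00 Å at the product end of the path. Set side by side, O7-H6 at the saddle point, 1.14 Å, is shorter than H2-O10, 1.46 Å.

Can a bond order tell what a length cannot? The bond orders are Wiberg's, from GFN2-xTB. For the two bonds to the oxygens, the transition state has an O7-H6 bond order of 0.52 in the transition structure and an H2-O10 bond order of 0.21. The two bonds to nitrogen show an N2-H2 bond order of 0.68 and an N6-H6 bond order of 0.34. The carbon-oxygen bond of the pyridone shows an O10-C8 bond order of 1.38.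

One distance remains open: that of H6 from N6. The reactant has N6-H6 at 1.05 Å in the path's first minimum. The optimised structure of the saddle point has N6-H6 of length 1.37 Å in the transition state; the guess of 1.30 Å for N6-H6 proved 0.07 Å too short. The potential stands in for ωB97M-V in def2-TZVPD. The energy of the saddle point was lowered by three tenths of a kcal/mol, to agree with DFT on like steps.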